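`N#C[C:9]1=[CH:7][CH:6]=[CH:3]C1.C[CH:1]=[O:5]`

Two bonds have to be made in this step: C3-C1 forms and C9-O5 forms. No bond of the drawn structures is lost outright. Within the five-membered ring of `N#C[C:9]1=[CH:7][CH:6]=[CH:3]C1`, C3-C6 drops to a single bond and C7-C9 drops to a single bond, while C6-C7 rises to a double bond. In the aldehyde `C[CH:1]=[O:5]`, C1-O5 drops to a single bond. C9 carries the cyano group and C1 carries the methyl group, and both groups are still in place in the bicyclic product `C[C@H:1]1[C@@H:3]2C[C@@:9](C#N)([CH:7]=[CH:6]2)[O:5]1`. At the saddle point the reacting atoms form a ring of six atoms, and its shape is endo.

The saddle point and the minima on both sides of it were optimised at B3LYP-D3(BJ)/def2-SVP in the gas phase. Each of the other levels treated below is a single point on those structures. How high is the barrier of this cycloaddition, and how does the number differ when the level is exchanged? As to convention, what follows is electronic energy at B3LYP-D3(BJ)/def2-SVP in the gas phase wherever nothing else is named, with each barrier counted from the separated molecules.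

The shifts are taken before the barriers themselves, beginning with the partner level of the same basis set. For this saddle point, in electronic energy in the gas phase, the change from B3LYP-D3(BJ)/def2-SVP to B3LYP/def2-SVP//B3LYP-D3(BJ)/def2-SVP raises the barrier, counted from the separated molecules, by 6.9 kcal/mol. With the other basis set under that method, in electronic energy in the gas phase, the change from B3LYP-D3(BJ)/def2-SVP to B3LYP/6-31G(d)//B3LYP-D3(BJ)/def2-SVP raises the barrier, counted from the separated molecules, by 5.9 kcal/mol (this shift includes the effect of dropping the dispersion correction). For the triple-zeta single point, in electronic energy in the gas phase, the change from B3LYP-D3(BJ)/def2-SVP to B3LYP-D3(BJ)/def2-TZVP//B3LYP-D3(BJ)/def2-SVP raises the barrier, counted from the separated molecules, by 3.8 kcal/mol. For the remaining level, in electronic energy in the gas phase, the change from B3LYP-D3(BJ)/def2-SVP to M06-2X/6-31G(d)//B3LYP-D3(BJ)/def2-SVP moves the barrier, counted from the separated molecules, by 0.3 kcal/mol, which counts as about the same.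

The barriers come next, in the same order of levels. At the geometry's own level the cycloaddition has a 22.3 kcal/mol barrier in electronic energy above the separated molecules at B3LYP-D3(BJ)/def2-SVP in the gas phase. The single points then assign to it a 29.1 kcal/mol barrier in electronic energy above the separated molecules at B3LYP/def2-SVP//B3LYP-D3(BJ)/def2-SVP in the gas phase. Next stands a 28.2 kcal/mol barrier in electronic energy above the separated molecules at B3LYP/6-31G(d)//B3LYP-D3(BJ)/def2-SVP in the gas phase. The third single point yields a 26.0 kcal/mol barrier in electronic energy above the separated molecules at B3LYP-D3(BJ)/def2-TZVP//B3LYP-D3(BJ)/def2-SVP in the gas phase. The fourth comes out as a 22.6 kcal/mol barrier in electronic energy above the separated molecules at M06-2X/6-31G(d)//B3LYP-D3(BJ)/def2-SVP in the gas phase.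

What of the balance between the two sides of the step? The geometry's own level returns a reaction energy in electronic energy between the separate, relaxed molecules of the two sides at B3LYP-D3(BJ)/def2-SVP in the gas phase that comes to -1.4 kcal/mol. The computed counterpart among the single points is a reaction energy in electronic energy between the separate, relaxed molecules of the two sides at B3LYP/def2-SVP//B3LYP-D3(BJ)/def2-SVP in the gas phase that comes to 5.3 kcal/mol. Then comes a reaction energy in electronic energy between the separate, relaxed molecules of the two sides at B3LYP/6-31G(d)//B3LYP-D3(BJ)/def2-SVP in the gas phase that comes to 4.6 kcal/mol. After it stands a reaction energy in electronic energy between the separate, relaxed molecules of the two sides at B3LYP-D3(BJ)/def2-TZVP//B3LYP-D3(BJ)/def2-SVP in the gas phase that comes to 4.5 kcal/mol. The series closes with a reaction energy in electronic energy between the separate, relaxed molecules of the two sides at M06-2X/6-31G(d)//B3LYP-D3(BJ)/def2-SVP in the gas phase that comes to -9.6 kcal/mol. Outside that comparison, ωB97M-V/def2-TZVP, which benchmarks usually find more accurate, gives this step a reaction energy of -6.0 kcal/mol on the same geometries. In electronic energy the step is therefore downhill, not uphill.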